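The bonds to be made and broken can be read off the labelled reaction `C[C@H:2]1[CH:5]=[C:4](c2ncco2)[CH2:7][N:9]=[N:1]1>>C/[CH:2]=[CH:5]/[C:4](c1ncco1)=[CH2:7].[N:9]#[N:1]`. Two bonds break, C2-N1 and C7-N9, and these are the two that tie the nitrogen pair to the carbon chain. No new bond forms between separate atoms; every other change is one of bond order. C2-C5 rises to a double bond, C4-C7 rises to a double bond, C5-C4 drops to a single bond, and N9-N1 rises to a triple bond. As drawn, from left to right, this step is a retro-Diels-Alder loss of dinitrogen from a 3,6-dihydropyridazine to a diene.

The ring of the reactant holds six atoms, linked in the sequence N1, C2, C5, C4, C7, N9. C2 carries the methyl group, C4 carries the five-membered ring with one oxygen and one nitrogen, and C7 is a methylene. The two double bonds of the six-membered ring, C5-C4 and N9-N1, are separated on one side by C2 and on the other by C7. In the product the four carbons C2, C5, C4 and C7 remain linked as a chain, and the nitrogen pair stands as a separate molecule.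

The saddle point and the minima on both sides were optimised at B3LYP-D3(BJ)/def2-SVP, and every other level is a single point on those geometries. How high is the barrier at each level, and how far apart do the numbers lie? What does the reaction energy come to at each level?

What follows is electronic energy at B3LYP-D3(BJ)/def2-SVP in the gas phase wherever nothing else is named, with each barrier counted from the reactant at its lowest located minimum. The levels are taken one basis set and then one functional after another.

Set against B3LYP-D3(BJ)/def2-SVP, B3LYP-D3(BJ)/def2-TZVP//B3LYP-D3(BJ)/def2-SVP lowers the barrier, counted from the reactant at its lowest located minimum, by 1.4 kcal/mol, both in electronic energy in the gas phase. Two further single points use other functionals on the same basis set. Set against B3LYP-D3(BJ)/def2-SVP, PBE0-D3(BJ)/def2-TZVP//B3LYP-D3(BJ)/def2-SVP raises the barrier, counted from the reactant at its lowest located minimum, by 2.5 kcal/mol, both in electronic energy in the gas phase. The remaining single point comes next. Set against B3LYP-D3(BJ)/def2-SVP, ωB97X-D/def2-TZVP//B3LYP-D3(BJ)/def2-SVP raises the barrier, counted from the reactant at its lowest located minimum, by 3.9 kcal/mol, both in electronic energy in the gas phase.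

The barriers themselves now come in the same order of levels. The barrier in electronic energy above the reactant at its lowest located minimum in the gas phase, always with the saddle point and the minima on both sides as optimised at B3LYP-D3(BJ)/def2-SVP, comes to 9.4 kcal/mol at B3LYP-D3(BJ)/def2-SVP, 7.9 kcal/mol at B3LYP-D3(BJ)/def2-TZVP, 11.8 kcal/mol at PBE0-D3(BJ)/def2-TZVP and 13.3 kcal/mol at ωB97X-D/def2-TZVP.

The reaction energies set the two sides of the step against each other, the six-membered ring on one side and the diene with dinitrogen on the other. They are taken level by level in the same order. For the level of the geometry, the step has a -29.4 kcal/mol reaction energy in electronic energy between the separate, relaxed molecules of the two sides at B3LYP-D3(BJ)/def2-SVP in the gas phase. The first single point assigns it a -34.8 kcal/mol reaction energy in electronic energy between the separate, relaxed molecules of the two sides at B3LYP-D3(BJ)/def2-TZVP//B3LYP-D3(BJ)/def2-SVP in the gas phase. The second assigns it a -25.3 kcal/mol reaction energy in electronic energy between the separate, relaxed molecules of the two sides at PBE0-D3(BJ)/def2-TZVP//B3LYP-D3(BJ)/def2-SVP in the gas phase. The third assigns it a -32.3 kcal/mol reaction energy in electronic energy between the separate, relaxed molecules of the two sides at ωB97X-D/def2-TZVP//B3LYP-D3(BJ)/def2-SVP in the gas phase.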